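`Brc1ccc([CH2:6][OH:3])cc1.COC[CH:2]=[O:9]>>Brc1ccc([CH:6]=[O:3])cc1.COC[CH2:2][OH:9]`

`Brc1ccc([CH2:6][OH:3])cc1.C1CC1[CH:2]=[O:9]>>Brc1ccc([CH:6]=[O:3])cc1.C1CC1[CH2:2][OH:9]`

The two reactions drawn here belong to one class: read from left to right, each is an uncatalysed transfer of two hydrogens from an alcohol to a carbonyl group.

The single change between the two structures is the group on C2: a methoxymethyl group in the methoxymethyl member, a cyclopropyl group in the cyclopropyl member. The methoxymethyl group is a methylene carbon bonded to an oxygen that carries a methyl group. The cyclopropyl group is a ring of three carbon atoms. C2 is the carbonyl carbon of an aldehyde, doubly bonded to O9, and the changed group stands directly on it. The alcohol is the same in both members: a benzene ring with a bromine atom and, opposite it, the carbon C6, which bears H6 and a hydroxyl group made up of O3 and H3. In both members H6-C2 forms and H3-O9 forms, while H6-C6 breaks and O3-H3 breaks. C6-O3 rises to a double bond and C2-O9 drops to a single bond. The changed group sits on an atom that gains a bond, and none of its own atoms is among the named atoms. The products are an aldehyde on the bromine-bearing ring, with C6 as its carbonyl carbon, and a primary alcohol in which C2 bears the former H6 and O9 bears the former H3.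

For either member a barrier is the height above the separated molecules; all barriers here are electronic energies in the gas phase; at 1.0 kcal/mol or less a gap counts as too close to call; the energies at both levels rest on the geometries optimised at B3LYP-D3(BJ)/def2-SVP. The barriers at M06-2X/def2-TZVP are 20.9 kcal/mol for the methoxymethyl member and 27.1 kcal/mol for the cyclopropyl member; the gap is 6.2 kcal/mol, and the lower barrier is the methoxymethyl member's. The methoxymethyl member comes to a barrier of 22.1 kcal/mol at ωB97M-V/def2-TZVP, the cyclopropyl member to one of 28.0 kcal/mol, a gap of 5.9 kcal/mol with the methoxymethyl member as the lower. From M06-2X/def2-TZVP to ωB97M-V/def2-TZVP the methoxymethyl member's barrier moves by +1.2 kcal/mol and the cyclopropyl member's by +0.9 kcal/mol: the gap (the cyclopropyl member's barrier less the methoxymethyl member's) goes from +6.2 kcal/mol to +5.9 kcal/mol and so moves by 0.3 kcal/mol. For the 271 pairs counted in this class, which 267 reactions make up, a single barrier moves by a median of 1.2 kcal/mol, the gap of a pair by a median of 0.2 kcal/mol, signs left aside; eight of ten gaps stay within 0.3 kcal/mol; of the 144 pairs with a called gap at M06-2X/def2-TZVP the order is the same at ωB97M-V/def2-TZVP for 133, the other way round for none and too close to call for 11; the class's count takes in this pair too. Where a further pair of the class comes in, take the gap at M06-2X/def2-TZVP as the estimate of the gap at ωB97M-V/def2-TZVP, usually to within 0.3 kcal/mol; against a gap's 0.2 kcal/mol, a barrier's own median move is 1.2 kcal/mol: twice as much or more; these numbers leave aside how near either level comes to the truth. The gap of this pair moves by 0.3 kcal/mol, which lies within the 0.3 kcal/mol that covers eight cases of ten; and the order stands: the lower barrier is the methoxymethyl member's at M06-2X/def2-TZVP and at ωB97M-V/def2-TZVP.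

How often such an estimate holds was counted on some computed cases of the class; for further cases it may hold less often.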